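`COC(=O)[N-:8][N+:9](C)=[CH2:2].CS[C:1]#[C:6]C`

Two bonds have to be made on this board, C2-C1 and N8-C6, and none has to be broken outright. Two others lose order as drawn: C2-N9 drops to a single bond, and C1-C6, a triple bond in the alkyne, is a double bond in the product.

Let us put the partners up. On the left we have `COC(=O)[N-:8][N+:9](C)=[CH2:2]`. N8 carries the formal negative charge and the methoxycarbonyl group. N9 carries the formal positive charge and a methyl group, and it is double-bonded to C2, a methylene end. N9 stands between N8 and C2, so these three atoms form the chain that the alkyne has to bridge. On the right we have `CS[C:1]#[C:6]C`, where C1 bears the methylsulfanyl group and C6 bears a methyl group. The alkyne offers two ends, and the other partner offers two ends.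

Now the product, `COC(=O)[N:8]1[N:9](C)[CH2:2][C:1](SC)=[C:6]1C`. It is a five-membered ring with two adjacent nitrogens. In it, C2 is joined to the carbon with the sulfur, N8 is joined to the carbon with the methyl group, and the formal charges on N8 and N9 are gone.

The drawing takes us this far, and several things stay open. Where on the path does the transition state lie? How high is the climb to it? Does an intermediate interrupt the way to the ring? Do C2-C1 and N8-C6 change together, or one after the other?

To follow the bonds we need one convention: by bond order is meant the Wiberg bond order in the IAO basis, by charge the IAO charge.

We walk the path from the reactant end, and our first stop is the transition state. The transition state lies at 34% of the stretch of the path in which the bonds change, and judged by how far the bond changes have come, the transition state is early.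

Energies come next, and they need a convention of their own: unless something else is named, an energy here is an electronic energy at B3LYP-D3(BJ)/def2-SVP in the gas phase, and a barrier is counted from the complex of the two partners.

At the transition state we look at the gap between C2 and C1, the gap between N8 and C6, and the bond order of each. 34% into the stretch of the path in which the bonds change, the electronic energy at B3LYP-D3(BJ)/def2-SVP in the gas phase stands at 9.9 kcal/mol above the complex of the two partners; C2-C1 is 2.25 Å long (bond order 0.28), N8-C6 is 2.35 Å long (0.22).

Now the height of the climb. It comes out as a barrier in electronic energy above the complex of the two partners at B3LYP-D3(BJ)/def2-SVP in the gas phase that comes to 9.9 kcal/mol. Beside it stands a barrier in electronic energy above the complex of the two partners at ωB97M-V/def2-TZVP//B3LYP-D3(BJ)/def2-SVP in the gas phase that comes to 12.8 kcal/mol.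

We turn toward the ring. Does the path stop anywhere on the way? In the calculation, the path has a single stage.

Now the question of sequence, which we put to each new bond separately. C2-C1 reaches half of its change at 47% of the stretch of the path in which the bonds change, and N8-C6 reaches half of its change at 61% of that stretch.

For our last stop we go on toward the product and look again at the same two distances, their bond orders and the energy. 76% into the stretch of the path in which the bonds change, the electronic energy at B3LYP-D3(BJ)/def2-SVP in the gas phase stands at 16.1 kcal/mol below the complex of the two partners; C2-C1 is 1.60 Å long (bond order 0.90), N8-C6 is 1.87 Å long (0.71).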